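Start with what the drawing shows: `C[C:2](=[O:7])[N:3](C)[SiH2:4]C1CCCC1>>C/[C:2]([O:7][SiH2:4]C1CCCC1)=[N:3]\C`. On the left, C2 carries a methyl group and O7, and N3 carries a methyl group and Si4. Si4 bears two hydrogens and the cyclopentyl group. The second member, `C[C:2](=[O:7])[N:3](C)[SiH2:4]c1c(F)c(F)c(F)c(F)c1F`, has a pentafluorophenyl group in that place and is otherwise identical. The one change sits directly on Si4, an atom that gains one bond and loses another: Si4-O7 forms and Si4-N3 breaks.

What might a group on that atom do? The forecaster pictured a silicon bound to both nitrogen and oxygen at the saddle point. It reasoned that a cyclopentyl group would push a little density onto silicon. The forecaster argued that a pentafluorophenyl group would pull density from silicon and leave it more acidic. It thought that such a silicon would welcome the oxygen lone pair. The forecaster expected the pentafluorophenyl member to have the lower barrier, and it guessed a definite size for the gap.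

A barrier needs a stated zero: unless something else is named, barriers are counted from the minimum at the reactant end of the path and given in electronic energy, in the gas phase, at ωB97M-V/def2-TZVP//B3LYP-D3(BJ)/def2-SVP. The blind forecast that the pentafluorophenyl member would have the lower barrier holds: the barrier in electronic energy above the minimum at the reactant end of the path at ωB97M-V/def2-TZVP//B3LYP-D3(BJ)/def2-SVP in the gas phase for the pentafluorophenyl member, 9.4 kcal/mol, is lower than that for the cyclopentyl member, 13.2 kcal/mol. On the size of the gap, the blind forecast of 4.0 kcal/mol for the gap by which the pentafluorophenyl member would lie below the other, both barriers taken in electronic energy above the minimum at the reactant end of the path at ωB97M-V/def2-TZVP//B3LYP-D3(BJ)/def2-SVP in the gas phase, came out 0.2 kcal/mol too large, which counts as a hit. Read from one member to the other, the barrier in electronic energy above the minimum at the reactant end of the path at ωB97M-V/def2-TZVP//B3LYP-D3(BJ)/def2-SVP in the gas phase of the pentafluorophenyl member lies 3.8 kcal/mol below that of the cyclopentyl member.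

What has to be known next is each member's transition state. The group stands on Si4. The question then goes to Si4-O7, the bond that forms there. How long is it at each saddle point? Si4-O7 at the transition state of the cyclopentyl member, 1.94 Å, is longer than that bond at the transition state of the pentafluorophenyl member, 1.89 Å. Si4-N3 is the bond that breaks at the same atom, and both distances deserve a look for each member. The cyclopentyl member shows lengths of 1.94 Å for Si4-O7 and 2.02 Å for Si4-N3 at the transition state of the cyclopentyl member. The pentafluorophenyl member shows lengths of 1.89 Å for Si4-O7 and 2.01 Å for Si4-N3 at the transition state of the pentafluorophenyl member.

How far have the bonds come? Any answer needs a definition: by bond order is meant the Wiberg bond order in the IAO basis, at B3LYP-D3(BJ)/def2-SVP. Set beside each other, the two members are about the same in the Si4-N3 distance, the mean share of their change in bond order that the two forming and breaking bonds have made and the synchronicity, all at the transition state. Where on the path does the saddle point stand? The transition state is central in both members.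

And where does the step end? The reaction energy in electronic energy between the minima at the two ends of the path at ωB97M-V/def2-TZVP//B3LYP-D3(BJ)/def2-SVP in the gas phase for the pentafluorophenyl member, 3.7 kcal/mol, is lower than that for the cyclopentyl member, 4.8 kcal/mol.

A sceptic also asks what the barriers look like with the method that supplied the geometries. The cyclopentyl member comes to a 15.4 kcal/mol barrier in electronic energy above the minimum at the reactant end of the path at B3LYP-D3(BJ)/def2-SVP in the gas phase for the cyclopentyl member. The pentafluorophenyl member comes to an 11.5 kcal/mol barrier in electronic energy above the minimum at the reactant end of the path at B3LYP-D3(BJ)/def2-SVP in the gas phase for the pentafluorophenyl member.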